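`Br/[CH:8]=[CH:6]/[CH:10]=[CH:5]\[CH:3]=[CH:9]/[CH3:4]`

C4 is a methyl carbon at one end of the chain, and its neighbour C9 is doubly bonded to C3. C8 stands at the other end, carries the bromine and is doubly bonded to C6. Between these two double bonds sits a third one, C5-C10.

The step as drawn is `Br/[CH:8]=[CH:6]/[CH:10]=[CH:5]\[CH:3]=[CH:9]/[CH3:4]>>Br[CH2:8]/[CH:6]=[CH:10]\[CH:5]=[CH:3]/[CH:9]=[CH2:4]`. H4-C4 breaks and H4-C8 forms. C4-C9, C3-C5 and C10-C6 rise to double bonds, while C9-C3, C5-C10 and C6-C8 drop to single bonds. 

As drawn, from left to right, this step is a [1,7]-sigmatropic hydrogen shift.

How high should the barrier be? The forecaster pictured a helical transition state with the chain twisted around the moving hydrogen. A cyclic delocalized transition state should ease the climb. Twisting the chain out of planarity should cost conjugation energy, and the distance between the chain ends should keep the barrier above those of short hydrogen transfers. The bromine on C8 should have only a small effect.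

Which way should the energy go overall? The forecaster reasoned that the product would give up a methyl-substituted internal double bond for a less stabilized terminal one. Moving the bromine from a doubly bonded carbon to a saturated one should also cost a little stability, and the conjugation should stay the same on both sides. The step should therefore lie uphill.

How high is the climb? Unless something else is named, barriers are counted from the reactant at its lowest located minimum and given in electronic energy, in the gas phase, at ωB97M-V/def2-TZVP//B3LYP-D3(BJ)/def2-SVP. The calculation arrives at a barrier of 29.2 kcal/mol above the reactant at its lowest located minimum, in electronic energy at ωB97M-V/def2-TZVP//B3LYP-D3(BJ)/def2-SVP in the gas phase. The blind forecast of 24.0 kcal/mol for the barrier in electronic energy above the reactant at its lowest located minimum at ωB97M-V/def2-TZVP//B3LYP-D3(BJ)/def2-SVP in the gas phase turned out 5.2 kcal/mol too low.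

From where is that climb counted? The minimum at the reactant end of the path is a second starting point, and from it the calculation reaches a barrier of 24.3 kcal/mol above the minimum at the reactant end of the path, in electronic energy at ωB97M-V/def2-TZVP//B3LYP-D3(BJ)/def2-SVP in the gas phase.

What does the level of theory do to the number? On the geometries optimised at B3LYP-D3(BJ)/def2-SVP, the saddle point's and those of the minima on both sides, the barrier in electronic energy above the reactant at its lowest located minimum in the gas phase comes to 23.5 kcal/mol at B3LYP-D3(BJ)/def2-SVP, 24.3 kcal/mol at B3LYP-D3(BJ)/6-31G(d), 27.3 kcal/mol at M06-2X/6-31G(d), 25.5 kcal/mol at ωB97X-D/def2-SVP and 29.2 kcal/mol at ωB97M-V/def2-TZVP.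

Each of these can be set against the level of the geometries. Take the same functional with the other basis set: going from B3LYP-D3(BJ)/def2-SVP to B3LYP-D3(BJ)/6-31G(d)//B3LYP-D3(BJ)/def2-SVP, in electronic energy in the gas phase, moves the barrier, counted from the reactant at its lowest located minimum, by 0.8 kcal/mol: the two values count as about the same. Next, going from B3LYP-D3(BJ)/def2-SVP to ωB97X-D/def2-SVP//B3LYP-D3(BJ)/def2-SVP, in electronic energy in the gas phase, raises the barrier, counted from the reactant at its lowest located minimum, by 2.0 kcal/mol. Finally, going from B3LYP-D3(BJ)/def2-SVP to M06-2X/6-31G(d)//B3LYP-D3(BJ)/def2-SVP, in electronic energy in the gas phase, raises the barrier, counted from the reactant at its lowest located minimum, by 3.8 kcal/mol.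

Where does the step lead? The path closes with a reaction energy of 0.9 kcal/mol between the minima at the two ends of the path, in electronic energy at ωB97M-V/def2-TZVP//B3LYP-D3(BJ)/def2-SVP in the gas phase. A second count gives a reaction energy of 0.8 kcal/mol between the reactant and the product, each at its lowest located minimum, in electronic energy at ωB97M-V/def2-TZVP//B3LYP-D3(BJ)/def2-SVP in the gas phase. Another level shows a reaction energy of 1.9 kcal/mol between the minima at the two ends of the path, in electronic energy at B3LYP-D3(BJ)/def2-SVP in the gas phase. The blind forecast of 3.0 kcal/mol for the reaction energy in electronic energy between the reactant and the product, each at its lowest located minimum at ωB97M-V/def2-TZVP//B3LYP-D3(BJ)/def2-SVP in the gas phase turned out 2.2 kcal/mol too high.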